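As drawn, the two reactions share one alkene, `[CH2:9]=[CH:6]C(N)=O`, and differ in the azide that meets it: `C[N:4]=[N+:7]=[N-:1]` in the methyl member and `[N-:1]=[N+:7]=[N:4]c1ccc(Cl)cc1` in the 4-chlorophenyl member. In both, the new bond N1-C6 joins the terminal nitrogen to the alkene carbon that bears the amide group, and the new bond N4-C9 joins the substituted nitrogen to the methylene end. The varied group stands on N4. It therefore sits directly on an atom that gains a bond, and the product in each case holds a ring of five atoms: N4, N7, N1, C6 and C9.

From these structures the forecaster reasoned that the azide would give electron density to the alkene. The forecaster expected the methyl group to push a little density into the azide and to leave N4 available for its new bond. Conjugation with the aromatic ring was expected to spread density away from N4, and the chlorine should add further withdrawal. The forecaster also reasoned that this conjugation would stabilise the free aryl azide. Bending that azide and twisting its ring should cost more energy than bending the methyl azide would. The forecaster concluded that the methyl member would have the lower barrier, and it guessed a figure for the gap.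

What follows is electronic energy at ωB97M-V/def2-TZVP on geometries from B3LYP-D3(BJ)/def2-SVP in the gas phase wherever nothing else is named, with each barrier counted from the separated molecules. For the direction of the difference, the blind forecast that the methyl member would have the lower barrier holds: the barrier in electronic energy above the separated molecules at ωB97M-V/def2-TZVP//B3LYP-D3(BJ)/def2-SVP in the gas phase for the 4-chlorophenyl member, 16.0 kcal/mol, is higher than that for the methyl member, 14.2 kcal/mol. The blind forecast of 2.0 kcal/mol for the gap by which the methyl member would lie below the other, both barriers taken in electronic energy above the separated molecules at ωB97M-V/def2-TZVP//B3LYP-D3(BJ)/def2-SVP in the gas phase, came out 0.2 kcal/mol too large, which counts as a hit. In the calculation, the barrier in electronic energy above the separated molecules at ωB97M-V/def2-TZVP//B3LYP-D3(BJ)/def2-SVP in the gas phase of the 4-chlorophenyl member lies 1.8 kcal/mol above that of the methyl member.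

The two transition states come next. Charges are IAO charges and bond orders are Wiberg bond orders in the IAO basis, at B3LYP-D3(BJ)/def2-SVP. The transition state is early in both members. The varied group stands on N4. The bonds to ask about are therefore N4-C9 and its partner at the other end of the azide, N1-C6. At the transition state of the 4-chlorophenyl member, N4-C9 and N1-C6 are about equally far along. How evenly do the two new bonds change across the pair? The synchronicity at the transition state of the methyl member, 0.87, is smaller than that at the transition state of the 4-chlorophenyl member, 0.94. Progress and charge at the four bonding atoms come next: the two members are about the same in the mean share of their change in bond order that the two forming bonds have made, the charge on N4, the charge on N1, the charge on C9 and the charge on C6, all at the transition state.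

The closed ring marks the end of each step: the reaction energy in electronic energy between the separate, relaxed molecules of the two sides at ωB97M-V/def2-TZVP//B3LYP-D3(BJ)/def2-SVP in the gas phase for the methyl member, -33.7 kcal/mol, and that for the 4-chlorophenyl member, -33.1 kcal/mol, are about the same. A second pair of barriers completes the comparison: the barrier in electronic energy above the separated molecules at B3LYP-D3(BJ)/def2-SVP in the gas phase for the 4-chlorophenyl member, 10.1 kcal/mol, is higher than that for the methyl member, 9.0 kcal/mol.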